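Read off the drawing, the reaction `CC(=O)[N-:9][N+:5](C)=[CH2:7].COC(=O)O[CH:6]=[CH2:4]>>COC(=O)O[C@H:6]1[CH2:7][N:5](C)[N:9](C(C)=O)[CH2:4]1` places an acetyl group on the nitrogen N9, a methyl group on the nitrogen N5, and the methoxycarbonyloxy group on the alkene carbon C6. As drawn, from left to right, this step is a 1,3-dipolar cycloaddition of an azomethine imine to an alkene. The azomethine imine is a chain of three atoms, N9, N5 and C7, in which C7 is a methylene end joined to N5 by a double bond. Its formal negative charge stands on N9 and its formal positive charge on N5. The alkene is a vinyl unit: C6 carries one hydrogen and the carbonate oxygen, and C4 is a methylene end. Two bonds form: C7-C6 joins the methylene end of the dipole to the substituted alkene carbon, and N9-C4 joins the acetyl-bearing nitrogen to the unsubstituted one. C7-N5 drops to a single bond, and C6-C4 drops to a single bond. The product holds a new saturated five-membered ring with two adjacent neutral nitrogens, and C6 is now a stereocentre. B3LYP-D3(BJ)/def2-SVP for energies, geometries and harmonic frequencies alike, ideal gases at 298.15 K and 1 atm each; in this class two molecules meet at the saddle point, and barriers count from the separated molecules. Three terms lead from the electronic barrier to the free energy of activation: zero-point energy, thermal enthalpy, and minus the temperature times the entropy, each as a change. A correction of +14.7 kcal/mol leads from this step's barrier of 5.9 kcal/mol in electronic energy to 20.6 kcal/mol in free energy. By itself the entropy term is +13.9 kcal/mol: two molecules that moved freely are one unit at the saddle point, and that motion is now vibration. The class is counted over 101 steps: their median correction is +14.6 kcal/mol, and four in five of them fall between +13.8 kcal/mol and +15.4 kcal/mol; the step told here lies inside that range. With only the electronic barrier of a further step in hand: add 14.6 kcal/mol, keep 0.8 kcal/mol as margin; at least four of five counted steps lay inside. Checked on this step itself: 20.5 kcal/mol from the rule, 20.6 kcal/mol from the calculation, a distance of 0.1 kcal/mol, inside the margin.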